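A: Here is the step: `CC(C)[C:4](/[CH:5]=[CH:6]\[CH:10]=[CH2:11])=[CH:8]/[CH:1]=[CH2:3]>>CC(C)[C:4]1=[CH:5]/[CH:6]=[CH:10]\[CH2:11][CH2:3]/[CH:1]=[CH:8]\1`. C3 and C11 are the two methylene ends of the chain. C11-C3 forms, and the product carries an eight-membered ring through C3, C1, C8, C4, C5, C6, C10 and C11.

B: And what has to give way for that new bond?

A: As drawn, no bond is lost outright. C1-C3, C4-C8, C6-C5 and C11-C10 each drop to a single bond, and C8-C1, C5-C4 and C10-C6 each rise to a double bond.

B: What kind of step do we call that, and where do we count from?

A: The step drawn here, read from left to right, is an 8 pi electrocyclic ring closure of an octatetraene. The barrier is counted from the lowest conformer of the tetraene; the reactant end of the computed path is a coiled form of the chain that lies above that conformer, so a height counted from that end is smaller and is not the barrier of the reaction.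

B: Where was the geometry found?

A: The saddle point and the minima on both sides were optimised at B3LYP-D3(BJ)/def2-SVP. Every other level here is a single point on those geometries.

B: Two things are open, then. How high is the barrier, and how far does the number differ from level to level?

A: For all that comes, unless the sentence names something else, read every energy as electronic energy at B3LYP-D3(BJ)/def2-SVP in the gas phase and every barrier as measured from the reactant at its lowest located minimum.

B: Begin with a change of basis set alone.

A: In the calculation, in electronic energy in the gas phase, the change from B3LYP-D3(BJ)/def2-SVP to B3LYP-D3(BJ)/def2-TZVP//B3LYP-D3(BJ)/def2-SVP raises the barrier, counted from the reactant at its lowest located minimum, by 1.5 kcal/mol.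

B: Now a change of functional on the original basis set.

A: As computed, in electronic energy in the gas phase, the change from B3LYP-D3(BJ)/def2-SVP to PBE0-D3(BJ)/def2-SVP//B3LYP-D3(BJ)/def2-SVP moves the barrier, counted from the reactant at its lowest located minimum, by 0.7 kcal/mol: the two values count as about the same.

B: And the next functional on that basis set?

A: For that one, in electronic energy in the gas phase, the change from B3LYP-D3(BJ)/def2-SVP to ωB97X-D/def2-SVP//B3LYP-D3(BJ)/def2-SVP raises the barrier, counted from the reactant at its lowest located minimum, by 3.5 kcal/mol.

B: One level remains, with a new functional and a new basis set.

A: There, by the calculation, in electronic energy in the gas phase, the change from B3LYP-D3(BJ)/def2-SVP to M06-2X/6-311+G(d,p)//B3LYP-D3(BJ)/def2-SVP raises the barrier, counted from the reactant at its lowest located minimum, by 4.4 kcal/mol.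

B: Now the heights themselves, from the geometry's own level onward, in that same order.

A: The closure of the ring starts from a barrier of 12.8 kcal/mol at B3LYP-D3(BJ)/def2-SVP in the gas phase, in electronic energy, above the reactant at its lowest located minimum. With the change of basis set, the step has a barrier of 14.3 kcal/mol at B3LYP-D3(BJ)/def2-TZVP//B3LYP-D3(BJ)/def2-SVP in the gas phase, in electronic energy, above the reactant at its lowest located minimum. The two further functionals on the original basis set give a barrier of 12.1 kcal/mol at PBE0-D3(BJ)/def2-SVP//B3LYP-D3(BJ)/def2-SVP in the gas phase, in electronic energy, above the reactant at its lowest located minimum and a barrier of 16.3 kcal/mol at ωB97X-D/def2-SVP//B3LYP-D3(BJ)/def2-SVP in the gas phase, in electronic energy, above the reactant at its lowest located minimum. The remaining level gives a barrier of 17.2 kcal/mol at M06-2X/6-311+G(d,p)//B3LYP-D3(BJ)/def2-SVP in the gas phase, in electronic energy, above the reactant at its lowest located minimum.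

B: How does the eight-membered ring lie against the open chain, level by level?

A: The calculation has a reaction energy of -14.2 kcal/mol at B3LYP-D3(BJ)/def2-SVP in the gas phase, in electronic energy, between the reactant and the product, each at its lowest located minimum. The change of basis set brings a reaction energy of -10.5 kcal/mol at B3LYP-D3(BJ)/def2-TZVP//B3LYP-D3(BJ)/def2-SVP in the gas phase, in electronic energy, between the reactant and the product, each at its lowest located minimum. The next two levels bring a reaction energy of -19.6 kcal/mol at PBE0-D3(BJ)/def2-SVP//B3LYP-D3(BJ)/def2-SVP in the gas phase, in electronic energy, between the reactant and the product, each at its lowest located minimum and a reaction energy of -19.1 kcal/mol at ωB97X-D/def2-SVP//B3LYP-D3(BJ)/def2-SVP in the gas phase, in electronic energy, between the reactant and the product, each at its lowest located minimum. The remaining level brings a reaction energy of -14.6 kcal/mol at M06-2X/6-311+G(d,p)//B3LYP-D3(BJ)/def2-SVP in the gas phase, in electronic energy, between the reactant and the product, each at its lowest located minimum.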